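`[H]/N=[C:7](\[NH:3]N)[N:9](N)[CH2:4]C`

The bonds to be made and broken link four labelled atoms, C4, N3, C7 and N9, in the drawn reaction `[H]/N=[C:7](\[NH:3]N)[N:9](N)[CH2:4]C>>C[CH2:4][NH:3]N.N=[C:7]=[N:9]N`. A class here gathers steps in which the same bonds change; in this step a carbon-nitrogen bond forms, two carbon-nitrogen bonds break and a carbon-nitrogen single bond becomes a double bond; its fellow members are steps that start from one molecule, from a public data set, recomputed here. For the class it counts which bonds change and which of them share an atom, nothing else in the molecule; no member has more than 10 non-hydrogen atoms. The reactant is one open-chain molecule built round C7, a carbon that carries three nitrogens: an imine nitrogen with its hydrogen, N3 and N9. N3 bears one hydrogen and a terminal amino group. N9 bears no hydrogen; its substituents are an amino group and an ethyl group, attached through the methylene carbon C4, whose other carbon neighbour is a methyl group. The methylene carbon C4 is the atom that changes its nitrogen partner: the new bond C4-N3 forms and C4-N9 breaks. At C7, N3-C7 breaks and N9-C7 rises to a double bond. At the saddle point C4, N3, C7 and N9 form a ring of four atoms. Two molecules result. In ethylhydrazine, `C[CH2:4][NH:3]N`, N3 now bears the ethyl group in place of C7. In the carbodiimide `N=[C:7]=[N:9]N`, C7 bears only two nitrogens, each by a double bond, and N9 is left with its amino group. Geometries from B3LYP-D3(BJ)/def2-SVP; on them electronic energies in the gas phase, barriers from the minimum at the reactant end of the path. This step's barrier reads 80.9 kcal/mol at B3LYP-D3(BJ)/def2-SVP and 85.5 kcal/mol at ωB97M-V/def2-TZVP, a move by +4.6 kcal/mol. That move has a median of +0.1 kcal/mol in its class (162 steps computed alike) and runs from -2.4 kcal/mol to +4.5 kcal/mol in eight of ten: this step lies over the upper end of that span. A small median move, +0.1 kcal/mol: the allowance is what to mind; the barrier at ωB97M-V/def2-TZVP of a next step computed alike is estimated by its barrier at B3LYP-D3(BJ)/def2-SVP with the class's median added, give or take 4.4 kcal/mol: in the class itself that held for eight of ten or more of the steps. If nothing is added, this step's barrier at B3LYP-D3(BJ)/def2-SVP is 4.6 kcal/mol off the one at ωB97M-V/def2-TZVP; adding the median gives 81.0 kcal/mol and leaves 4.5 kcal/mol: outside the allowance. This step is itself among the 162 steps counted.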